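Every bond stays in place across this step, and start and end are drawn alike. Here is the molecule: `c12n(C[C@H]3OC(C)(C)OC3)[c:8]([c:9]([c:3](c2cccc1)-[c:1]1ccnc[cH:5]1)-[c:6]1[cH:7]ccc[c:4]1[CH3:11])=[O:2]`. The moving part is the bond C6-C9, which ties the methyl-bearing benzene ring to the quinolinone core, while a dioxolane side chain hangs from the ring nitrogen. What kind of motion is this? What happens here is a turn about the bond between two aromatic rings, by way of the flat form. Who stands in the way? Of the four atoms beside the axis, C7 bears a hydrogen, C4 bears a methyl group, C8 bears a carbonyl oxygen and C3 bears an aryl ring. And the route? Going through the plane brings C4 past C8 and C7 past C3. All the numbers below share one origin. A neural network potential named OrbMol v2 produced the energies and geometries.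

A forecaster saw only the drawing and the motion. The forecaster noted that C9 was hemmed in on both sides, by C8 with its oxygen O2 and by C3 with its pyridine ring, and judged that such a pattern of groups around the axis usually gave a substantial barrier. At the start the ring was expected to stand almost perpendicular to the core, as no conjugation gain could offset the contacts, with some tilt left over because the twisted pyridine ring stacked edge to face against it. In the flat passage the methyl group had to squeeze past O2 while H7 pushed into C1, and this route seemed the easier one, as the oxygen was small and splayed outward and the pyridine ring offered only its edge. Opening the angles at C9 and C6, bending the bond out of plane and turning the pyridine ring further were thought to soften the barrier. Even so, the forecaster judged both contacts severe and committed to a figure on that basis.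

Now to the calculation. The potential stands in for ωB97M-V in def2-TZVPD. The energy scale comes next. Values are gas-phase electronic energy, measured from the first minimum. How much does the passage cost? The ring crosses a saddle point 26.5 kcal/mol above the start. One initial conformer underlies the barrier. The guess of 17.0 kcal/mol for the barrier was 9.5 kcal/mol too low. Where does the ring end up? The end lies at 0.2 kcal/mol against the start, which counts as level. How far does it turn? The twist of one ring against the other moves from about 70° through 8° at the top of the barrier to about 70°. For the twist at the start the forecast was 78°, about 8° too wide. What happens at the pinch? Where C4 passes C8, H11···O2 closes to 2.27 Å at the top of the barrier. On the edge where C7 faces C3, the closest contact at the top of the barrier is H7···C1 at 2.17 Å. The angle C4-C6-C9 is 121° in the starting form, 128° at the top of the barrier and 121° in the final form. The torsion C4-C6-C9-C3 measures 172° at the top of the barrier. Does the neighbouring ring stay still? The group joined through C3-C1 turns as well. One boundary remains. Only this passage was computed, not the one that brings C4 past C3.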